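`c1(cc([c:1]c(c1O)OC[CH:3]=[CH2:8])CC=C)CN1CCC(CC1)Cc1ccccc1`

The bonds to look at are C8-C1 and C8-C3, in the step as drawn: `c1(cc([c:1]c(c1O)OC[CH:3]=[CH2:8])CC=C)CN1CCC(CC1)Cc1ccccc1>>c12[c:1](c(cc(c2O)CN2CCC(CC2)Cc2ccccc2)CC=C)[CH2:8][CH:3]CO1`. In kind, the step is a six-membered ring closure by an aryl radical on an allyl group. C8-C1 forms, and no bond breaks as drawn. C8-C3 drops to a single bond.

C1 is the ring carbon that carries the unpaired electron and no hydrogen. One neighbour of C1 bears the ether oxygen, and the other bears the second allyl group. C8 is the terminal methylene of the allyl group on that oxygen, and C3 is the inner carbon of the same group. In the product C3 carries the unpaired electron, inside the new ring. The hydroxyl group, the second allyl group and the side arm with the piperidine ring are the same on both sides of the arrow.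

How close do C8 and C1 come at the saddle point? How far has the double bond stretched there? How high does the barrier lie, and where does the step finish?

The allyl double bond comes with C8-C3 at 1.32 Å in the path's first minimum. The new contact shows C8-C1 at 2.33 Å in the transition state, beside C8-C3 measuring 1.34 Å in the transition state. The closed ring has a C8-C1 distance of 1.51 Å in the path's last minimum, beside C8-C3 measuring 1.48 Å at the product end of the path.

Now the cost. For the energies, gas-phase electronic energy is meant, counted from the minimum at the start of the path. The origin of both energies and geometries is a neural network potential named OrbMol v2. The step faces a 7.5 kcal/mol barrier. For the whole step the computation finds a reaction energy of -38.1 kcal/mol, from one end of the path to the other. The barrier rests on one initial conformer. The potential approximates ωB97M-V in def2-TZVPD.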